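`C[C:1]#[N+:8][CH-:3][C:5](Oc1ccccc1)=[CH2:4]>>C[C:1]1=[N:8][CH:3]=[C:5](Oc2ccccc2)[CH2:4]1`

`C[C:1]#[N+:8][CH-:3][C:5](F)=[CH2:4]>>C[C:1]1=[N:8][CH:3]=[C:5](F)[CH2:4]1`

One class holds both reactions shown: taken from left to right as drawn, either one is a 1,5-electrocyclisation of a C-vinyl nitrile ylide.

Same skeleton on the left in the phenoxy member and the fluoro member: an open chain, with a methyl group on C1, C1 triply bonded to N8, N8 joined to C3, C3 joined to C5, and C5 double-bonded to the methylene end C4. N8 carries the formal plus charge, C3 the formal minus charge. The right-hand side in both is a neutral five-membered ring. What is new there: C1-C4 forms, and that closes the ring. C3-C5 rises to a double bond, C5-C4 drops to a single bond, and C1-N8 is drawn double where the left-hand side has it triple. No pair of bonded atoms comes apart; the two formal charges are gone. One thing differs between the members: the group on C5, a phenoxy group joined through its oxygen in the phenoxy member, a fluorine atom in the fluoro member. On both sides that group stands directly on C5, an atom whose bonds change, and C5 is next to C4, one end of the new bond.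

Lower means further towards the negative; at 1.0 kcal/mol or less apart, two reaction energies are too close to call; both reaction energies are defined alike: the difference between the reactant and the product, each at its lowest located minimum, with the left-hand side subtracted; the four numbers rest on the structures optimised at B3LYP-D3(BJ)/def2-SVP, on which the harmonic frequencies are computed at the same level; only the kind of energy changes; level and medium stay B3LYP-D3(BJ)/def2-SVP and the gas phase; the conditions behind a free energy are an ideal gas at 1 atm for each molecule, and 298.15 K.

For the reaction energy in electronic energy the calculation returns -38.9 kcal/mol for the phenoxy member and -36.7 kcal/mol for the fluoro member, so that the phenoxy member lies 2.2 kcal/mol lower.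

The phenoxy member has a reaction energy of -34.8 kcal/mol in free energy, the fluoro member one of -33.0 kcal/mol; the difference comes to 1.8 kcal/mol, and the lower value belongs to the phenoxy member.

Subtracting the phenoxy member's reaction energy from the fluoro member's gives the energy of a formal exchange: the fluoro member's reaction forwards, the phenoxy member's backwards.

From electronic energy to free energy, +4.1 kcal/mol is the shift of the phenoxy member's reaction energy and +3.7 kcal/mol that of the fluoro member's; that takes the difference from +2.2 kcal/mol to +1.8 kcal/mol: a change of 0.4 kcal/mol.

Within the class (112 counted pairs from 98 reactions), the median sizes are 3.9 kcal/mol for the shift of a reaction energy and 0.6 kcal/mol for the change of a difference; in eight pairs out of ten the change stays at 1.1 kcal/mol or less; ranking is possible in electronic energy for 81 pairs: in free energy the ranking comes out the same in 78, opposite in none, too close to call in 3; that count includes this pair.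

If a further pair from the class is to be judged, the difference in electronic energy serves as the estimate in free energy, to within 1.1 kcal/mol eight times out of ten; the lower member stays the lower in 78 of 81 pairs that can be ranked; one reaction energy alone shifts by 3.9 kcal/mol in the median, at least double the 0.6 kcal/mol of a difference; the 1.1 kcal/mol reflects how the differences scatter, not how accurate the harmonic treatment is.

This pair: a change of 0.4 kcal/mol in the difference, within the 1.1 kcal/mol that covers eight pairs in ten; the phenoxy member stays the lower member, in electronic energy and in free energy.

How often such an estimate holds was counted on some computed cases of the class; for further cases it may hold less often.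

On the same geometries the more reliable ωB97M-V/def2-TZVP gives electronic reaction energies of -47.1 kcal/mol for the phenoxy member and -45.7 kcal/mol for the fluoro member.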